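`C=C[C:1]([CH:6]=[CH2:8])=[O:2].C1[CH:5]=[CH:3]1`

Two bonds form, C8-C5 and O2-C3, in `C=C[C:1]([CH:6]=[CH2:8])=[O:2].C1[CH:5]=[CH:3]1>>C=C[C:1]1=[CH:6][CH2:8][C@@H:5]2C[C@@H:3]2[O:2]1`.

The step drawn here, read from left to right, is a hetero-Diels-Alder reaction of a heterodiene with an alkene.

What does each molecule bring? One is the ketone `C=C[C:1](=[O:2])[CH:6]=[CH2:8]`, with two vinyl groups on its carbonyl carbon C1. The heterodiene runs O2, C1, C6, C8, with C8 as a methylene end, and the second vinyl group is a substituent on C1. The other molecule is cyclopropene, `[CH:3]1=[CH:5]C1`: a three-membered ring of a methylene group, C5 and C3, with a double bond between C5 and C3, each of which bears one hydrogen.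

What becomes of the bonds already there? C1-O2 drops to a single bond, C8-C6 drops to a single bond, C5-C3 drops to a single bond, and C6-C1 rises to a double bond.

What is new in `C=C[C:1]1=[CH:6][CH2:8][C@@H:5]2C[C@@H:3]2[O:2]1`? A six-membered ring containing O2 is fused to the three-membered ring along C5-C3, and C3 now bears O2.

The two barriers are taken from the separated molecules; one level serves throughout, B3LYP-D3(BJ)/def2-SVP in the gas phase, for geometries and harmonic frequencies too; in this class two molecules meet at the saddle point.

Vibrations keep half a quantum each even at absolute zero: the zero-point energy; its change on the way to the saddle point goes into the barrier.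

A correction of +1.6 kcal/mol leads from this step's barrier of 4.3 kcal/mol in electronic energy to 5.9 kcal/mol with zero-point energy.

+1.7 kcal/mol is the median correction over 153 of the class's steps, and +1.4 kcal/mol to +2.0 kcal/mol holds four in five of them; the step told here lies inside that range.

To estimate a further step of this class, add 1.7 kcal/mol to its electronic barrier and expect to be within 0.3 kcal/mol, as for at least four in five counted steps.

For this step the sum is 6.0 kcal/mol, the computed barrier 5.9 kcal/mol: a gap of 0.1 kcal/mol, inside the margin.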